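`CC(=O)[N-:7][N+:5](C)=[CH2:1].C1CC1[CH:9]=[CH2:6]`

I start where the forecaster started. On seeing the structures, the forecaster thought of a three-atom unit adding across a double bond. Let me set the pieces down myself. C1 is a methylene end, doubly bonded to N5. N5 bears a methyl group and a formal positive charge. N7 bears the formal negative charge and an acetyl group. The other molecule is a vinyl group on a cyclopropane ring, with C6 as the terminal carbon and C9 as the substituted one. To fix the names: partner A is `[CH2:1]=[N+:5](C)[N-:7]C(C)=O`, which bears C1, N5 and N7, and partner B is `[CH2:6]=[CH:9]C1CC1`, which bears C6 and C9. The whole change reads `CC(=O)[N-:7][N+:5](C)=[CH2:1].C1CC1[CH:9]=[CH2:6]>>CC(=O)[N:7]1[N:5](C)[CH2:1][CH2:6][C@@H:9]1C1CC1`. C1-C6 forms. N7-C9 forms. A new ring of five atoms appears in the drawn product.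

Now the forecast. The forecaster reasoned that the acetyl group spreads out the negative charge on N7, and it reasoned that this would tame that end. It thought C1 would stay the reactive end. The forecaster judged the cyclopropyl group to be a mild donor only. With a tamed unit and an alkene lacking any strong push, the barrier was expected to be moderate. For the geometry, the forecaster pictured the carbon-carbon contact as the tighter one, and it expected the nitrogen-carbon contact to be clearly longer. The forecaster argued that C6 should be the open end of the alkene, and it assumed that N7 would be slow to engage C9. On position, the forecaster reasoned that both contacts would still be away from their final lengths and that the three-atom unit would be only partly bent. It concluded that the saddle point should be central.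

Now I turn to the calculation. Geometry comes before anything else. The exo saddle point has a single imaginary frequency of 308i cm-1. I take the carbon-carbon contact. The optimised structure shows C1-C6 measuring 2.19 Å at the transition state. On that distance, the forecast of 2.15 Å for C1-C6 came out 0.04 Å too short, which counts as a hit. I move to the nitrogen end, where I find N7-C9 measuring 2.38 Å. The forecast of 2.40 Å for N7-C9 came out 0.02 Å too long, which counts as a hit. For scale, I note C1-C6 measuring 1.54 Å at the product end of the path and N7-C9 measuring 1.48 Å.

Next question: how high is the climb? I need a convention before any energy, and here it is: what follows is electronic energy at ωB97M-V/def2-TZVP on geometries from B3LYP-D3(BJ)/def2-SVP in the gas phase wherever nothing else is named, with each barrier counted from the separated molecules. A look at the geometry level itself yields a 4.7 kcal/mol barrier in electronic energy above the separated molecules at B3LYP-D3(BJ)/def2-SVP in the gas phase. I commit to the reference value, and the calculation gives a 10.4 kcal/mol barrier in electronic energy above the separated molecules at ωB97M-V/def2-TZVP//B3LYP-D3(BJ)/def2-SVP in the gas phase. Concerning the height, the blind forecast of 20.0 kcal/mol for the barrier in electronic energy above the separated molecules at ωB97M-V/def2-TZVP//B3LYP-D3(BJ)/def2-SVP in the gas phase came out 9.6 kcal/mol too high.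

Last question: where on the path does the saddle point sit? I need bond orders for that, and a word on what they mean: the charges are IAO charges and the bond orders are of Wiberg's kind, in the IAO basis, at B3LYP-D3(BJ)/def2-SVP. I go bond by bond. C1-C6 stands at 37% of its change in bond order at the transition state. N7-C9 stands at 24% of its change in bond order. Over the pair, the two forming bonds have made 31% of their change in bond order on average. The bonds already present in the two partners show a C1-N5 bond order of 1.40 and a C6-C9 bond order of 1.56. With these values in hand, the blind forecast that the transition state would be central does not hold: this is an early transition state.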